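When one ring opening hands a hydrogen across and another moves carbon and nitrogen alone, what does a calculation tell about each?

Start with the drawings. The first reaction is `[H]/[N:14]=[C:4](\N)[C:7]1(O)N[C:5]1(C)[OH:6]>>C[C:5](N[C:7](O)=[C:4](N)[NH2:14])=[O:6]`, and the second reaction is `C[C@:10]12C[N:13]1[C:1](=O)[NH:2]2>>[H]/[N:2]=[C:10](\C)C[N:13]=[C:1]=O`. Each shows one molecule on the left and one on the right, and each starting material holds a three-membered ring of two carbons and a nitrogen.

Turn to the first reaction. What goes in is `[H]/[N:14]=[C:4](\N)[C:7]1(O)N[C:5]1(C)[OH:6]`. Its core is an aziridine made of C7, C5 and an unlabelled nitrogen that carries one hydrogen. C7 bears a hydroxyl group and an amidine group, in which C4 is doubly bonded to N14 and singly bonded to an amino group; N14 itself holds one hydrogen. C5 bears a methyl group and a second hydroxyl group, whose oxygen is O6 and whose hydrogen is H6. Walk from H6 through O6, C5, C7 and C4 to N14 and you have a chain of six atoms; at the transition state these reacting atoms form a ring of six. One bond forms and two break. O6-H6 breaks, N14-H6 forms, and C7-C5 breaks, which opens the aziridine. The bonds along the chain shift to suit: C5-O6 rises to a double bond, C7-C4 rises to a double bond, and C4-N14 drops to a single bond. What comes out is `C[C:5](N[C:7](O)=[C:4](N)[NH2:14])=[O:6]`. C5 is now the carbonyl carbon of an acetamide, still tied to C7 through the former ring nitrogen. C7 keeps its hydroxyl group and is one end of a carbon-carbon double bond, and C4 at the other end carries two amino groups, one of them N14 with the former H6 on it. Count the bonds to hydrogen in the starting material: three in the methyl group, two in the hydroxyl groups, two in the amino group, one on N14 and one on the ring nitrogen, nine altogether.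

The level is ωB97M-V/def2-TZVP on geometries from B3LYP-D3(BJ)/def2-SVP in the gas phase throughout; each barrier is counted from the minimum at the reactant end of the path. A frequency calculation at B3LYP-D3(BJ)/def2-SVP gives the zero-point and thermal terms; the temperature is 298.15 K. The first reaction's barrier in kcal/mol: electronic energy 14.3; with zero-point energy 11.5; enthalpy 11.3; free energy (harmonic, 1 atm) 11.9; free energy (low modes after Grimme, 1 M) 11.7.

The second reaction starts from `C[C@:10]12C[N:13]1[C:1](=O)[NH:2]2`. Here two small rings share one bond. C10, N13 and an unlabelled methylene carbon make an aziridine; C10, N13, C1 and N2 make a four-membered ring, a cyclic urea in which the carbonyl carbon C1 sits between the two nitrogens. C10 also bears a methyl group, and N2 carries the one hydrogen on nitrogen. C10-N13, the bond that both rings share, breaks, and N2-C1 on the opposite edge of the four-membered ring breaks too. The two remaining edges change with them: C10-N2 rises to a double bond and N13-C1 rises to a double bond. At the transition state the reacting atoms form a ring of four. The product `[H]/[N:2]=[C:10](\C)C[N:13]=[C:1]=O` is an open chain. At one end C10 and N2 make an imine that keeps the methyl group and the hydrogen on N2; at the other end N13, C1 and the oxygen make an isocyanate group; the methylene carbon links the two. Both rings are gone. Every hydrogen stays on the atom that held it at the start: three on the methyl carbon, two on the methylene carbon, one on N2, six altogether.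

The barrier of the second reaction, kind by kind, in kcal/mol: 18.3 (electronic energy), 17.4 (with zero-point energy), 17.4 (enthalpy), 17.3 (free energy, harmonic, 1 atm), 17.3 (free energy, low modes after Grimme, 1 M). From 1 atm to 1 M neither free-energy barrier moves: in each reaction one species becomes one saddle point. Apart from the standard state, the last step moves the first reaction's barrier by about -0.1 and the second's by about 0.0 kcal/mol: the low modes' treatment after Grimme.

Now put the drawings next to each other. Both starting materials hold an aziridine, and in both it opens. In both, the bonds that break between heavy atoms lie in small rings, and neighbouring bonds are drawn double in the products. In both, the changing bonds close a cycle at the transition state, of six atoms in the first reaction and of four in the second. The differences are many. The first reaction breaks a carbon-carbon bond of its aziridine, the second a carbon-nitrogen bond. The first starting material has one ring and carries two hydroxyl groups and an amidine; the second has two fused rings and a urea carbonyl. The first reaction makes a bond, the one to the travelling hydrogen; the second makes none. The first ends in an amide and a diamino enol, the second in an imine and an isocyanate.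

Read off the two lists of changing bonds, one or more of the bonds that form or break in the first reaction end at a hydrogen atom, in the second reaction none does; both start from one molecule and end as one. Setting the aziridine opening beside the four-ring cleavage, the calculation finds that the second reaction's barrier is the higher in both: by 4.0 kcal/mol in electronic energy and by 5.6 kcal/mol in free energy (low modes after Grimme, 1 M), a gap wider by 1.6 kcal/mol. Placed among computed relatives of the H6 hop, the first reaction's zero-point step, -2.8 kcal/mol, lies between the first and the last tenth of the 250 reactions from one molecule, where a hydrogen goes from oxygen to nitrogen: median -3.2, first and last tenth -4.1 and -2.3 kcal/mol. Cleavages like the one across the ring of C10, N13, C1 and N2 form their own computed family: the second reaction's zero-point step, -0.9 kcal/mol, lies between the first and the last tenth of the 2,894 reactions from one molecule with no hydrogen among the atoms whose bonds form or break, whose changing bonds close a ring of four: median -1.9, first and last tenth -3.3 and -0.8 kcal/mol.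

Recall the bonds to hydrogen counted off the drawings, nine and six. In the computed results, adding zero-point energy moves the first reaction's barrier by -2.8 and the second reaction's by -0.9 kcal/mol: the first reaction's step is the lower by 1.9 kcal/mol. Bond O6-H6 breaks on the way, and the first reaction has nine modes above 2,500 cm-1 in the reactant and eight at the saddle point; the second has six and six; in both the first count equals the number of bonds to hydrogen atoms. Taken group by group, the modes above 2,500 cm-1 move the first reaction's barrier by -4.7 and the second's by -0.3 kcal/mol: the first reaction's part is the lower by 4.4 kcal/mol; all other modes together move the first's by +1.9 and the second's by -0.6 kcal/mol. The zero-point step is the lower where a hydrogen is among the atoms whose bonds form or break, as in 79 of 100 pairs of this kind. The modes above 2,500 cm-1 are the stretches of the bonds to hydrogen; in the first reaction the hydrogen whose bond breaks has no such stretch at the saddle point, and that stretch's zero-point energy comes off the barrier.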